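Here you have a methyl ester group on a diazo carbon, and a methyl group and a bromine atom on the two ends of a triple bond: `COC(=O)[CH:3]=[N+:9]=[N-:1].C[C:8]#[C:5]Br>>COC(=O)[C@H:3]1[N:9]=[N:1][C:8](C)=[C:5]1Br`. As drawn, from left to right, this step is a 1,3-dipolar cycloaddition of a diazo compound to an alkyne.

What do you have on the left? Start with the diazo compound. C3 carries one hydrogen and the methyl ester group, whose carbonyl carbon is bonded directly to C3. C3 is double-bonded to N9, and N9 is double-bonded to the end atom N1. N9 carries the formal plus charge, N1 the formal minus charge. Now the alkyne. Its triple bond joins C8 and C5. C8 bears a methyl group, C5 bears a bromine atom, and neither carbon has a hydrogen.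

Which atoms meet? Read the labels across the arrow. The two ends of the diazo chain, C3 and N1, each take one carbon of the alkyne. C3-C5 forms, so the carbon with the ester group is joined to the carbon with the bromine. N1-C8 forms, so the end nitrogen is joined to the carbon with the methyl group. Those are the two new bonds.

What happens to the bonds already there? C3-N9 drops to a single bond. C5-C8, a triple bond on the left, is drawn as a double bond on the right.

And the product? A ring closes through C3, N9, N1, C8 and C5, and the formal charges are gone. C3, drawn as a stereocentre, bears its hydrogen and the ester group.

In this class two molecules meet at the saddle point; level, geometries and harmonic frequencies: B3LYP-D3(BJ)/def2-SVP, gas phase; both barriers count from the separated molecules. Added here is the change in zero-point energy, the energy that a molecule's vibrations keep even at absolute zero. In electronic energy 16.3 kcal/mol, with zero-point energy 17.1 kcal/mol: this reaction's correction comes to +0.8 kcal/mol. 227 reactions counted for the class: a median correction of +0.8 kcal/mol, four in five between +0.5 kcal/mol and +1.2 kcal/mol. For a further reaction of the class: its electronic barrier plus 0.8 kcal/mol, margin 0.4 kcal/mol: enough in at least four of five counted reactions. 16.3 kcal/mol plus 0.8 kcal/mol makes 17.1 kcal/mol; computed: 17.1 kcal/mol; the gap, 0.0 kcal/mol, lies inside the margin.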